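Look at what sits on the reacting atoms in this step: `C1CC[CH:6]=[N+:9]([O-:4])C1.C[N:3]=[CH2:1]>>C[N:3]1[C@@H:6]2CCCC[N:9]2[O:4][CH2:1]1`. As drawn, from left to right, this step is a 1,3-dipolar cycloaddition of a nitrone to an imine.

What do you see on the nitrone, the left-hand molecule? It is a ring of six atoms, five carbons and N9. C6 carries one hydrogen and a ring methylene group, and a double bond joins it to N9. N9 carries a formal positive charge, a second ring methylene group and O4, which bears a formal negative charge. And the partner? The imine is an open-chain molecule: C1 is a methylene end with two hydrogens, double-bonded to N3, and N3 bears a methyl group.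

What stands on the right-hand side? You find one molecule with two fused rings. Its new ring has five atoms, N3, C6, N9, O4 and C1, and it shares the C6-N9 bond with the ring of six atoms. Which bonds are new? Two: C6-N3 forms, and O4-C1 forms. Which are gone? The two double bonds: C6-N9 drops to a single bond, and N3-C1 drops to a single bond. The formal charges on N9 and O4 are gone too. C6, bonded to N3, N9, a ring carbon and one hydrogen, is a stereocentre.

All energies are electronic energies in the gas phase; one set of geometries, optimised at B3LYP-D3(BJ)/def2-SVP, serves both levels; each reaction energy is taken between the separate, relaxed molecules of the two sides. At B3LYP-D3(BJ)/def2-SVP this step's reaction energy is -22.2 kcal/mol; at ωB97M-V/def2-TZVP it is -25.4 kcal/mol; that is a shift of -3.2 kcal/mol. Over 73 counted steps of this class, the shift has its median at -2.9 kcal/mol; -5.4 kcal/mol to -1.5 kcal/mol holds eight of ten; among those counted, this step lies inside that span. On a further step of the class, the class's rule gives that step's reaction energy at ωB97M-V/def2-TZVP as the one at B3LYP-D3(BJ)/def2-SVP less 2.9 kcal/mol, allowing 2.5 kcal/mol, as far as that span reaches from the median; what the margin covers is the shift's spread among the counted steps, not the error of either level. This step by the rule: -22.2 kcal/mol less 2.9 kcal/mol comes to -25.1 kcal/mol, against -25.4 kcal/mol at ωB97M-V/def2-TZVP; the two values lie 0.3 kcal/mol apart, inside the margin.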